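What happens to the bonds in the step `C[C@:1]1([N+](=O)[O-])[CH:7]=[CH:4][O:6]1>>C/[C:1]([N+](=O)[O-])=[CH:7]/[CH:4]=[O:6]`, and how high is its barrier?

C1 carries a methyl group and a nitro group, and its other two bonds go to the ring atoms O6 and C7. Four different neighbours stand on C1, and it is a stereocentre as drawn. Next to C1, C7 carries one hydrogen and is joined by a double bond to C4, which also carries one hydrogen. O6 carries no group of its own and links C4 back to C1. Read round, the ring runs O6, C1, C7, C4 and back to O6: the reactant `C[C@]1([N+](=O)[O-])C=CO1` is a four-membered ring of one oxygen and three carbons. The nitro group holds the only formal charges of the molecule, plus on nitrogen and minus on one of its oxygens, and it stands outside the ring.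

The product `C/[C:1](=[CH:7]/[CH:4]=[O:6])[N+](=O)[O-]` has no ring. C1 keeps the methyl group and the nitro group and now has three neighbours, with a double bond to C7. C7 is bonded to C4, and C4 carries a hydrogen and a double bond to O6, an aldehyde end.

Setting the two drawings side by side gives the bond changes. O6-C1 breaks, and this is the bond that opens the ring. O6-C4 rises to a double bond. C7-C1 rises to a double bond. C4-C7 drops to a single bond. One bond breaks and none forms; the other three changes are changes of order. The methyl group, the nitro group and both hydrogens stay on their carbons, and the formal charges stand on the nitro group on both sides of the arrow. All of this belongs to the same step, with one saddle point between the ring and the open chain.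

How high is the climb to that saddle point?

Energies are electronic, at B3LYP-D3(BJ)/def2-SVP; the barrier is counted from the minimum at the reactant end of the path; each number in a solvent rests on single points at the gas-phase geometries and is set against the gas phase; 0.5 kcal/mol or less counts as about the same. In the calculation, the opening of this ring has a barrier of 26.0 kcal/mol in the gas phase. Acetonitrile lowers the barrier by 1.3 kcal/mol in the conductor-like model and lowers it by 1.4 kcal/mol in SMD. Toluene lowers the barrier by 0.6 kcal/mol in the conductor-like model and lowers it by 0.7 kcal/mol in SMD. Of the two solvents in the conductor-like model, acetonitrile gives the lower barrier, by 0.7 kcal/mol. The charges are IAO charges. The labelled atoms are the ring atoms C1, C7, C4 and O6 of the structure as drawn, and at them O6-C1 breaks, O6-C4 and C7-C1 rise to double bonds, and C4-C7 drops to a single bond. Signs aside, the labelled atoms bear 0.13 e more charge at the transition state than at the reactant end of the path. Take 100 steps computed alike whose labelled atoms bear over 0.10 e more charge, signs aside, at the transition state: acetonitrile in the conductor-like model lowers the barrier in 64 of them, leaves it about the same in 20 and raises it in 16; this step is among the 64 with the lower barrier; in SMD acetonitrile lowers this step's barrier.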